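Start with what sits at the reacting atoms in `CC(=O)[C:9]#[N+:7][N-:4]C.N#C/[CH:6]=[CH:8]\C#N>>CC(=O)[C:9]1=[N:7][N:4](C)[C@@H:8](C#N)[C@H:6]1C#N`: an acetyl group on C9, a methyl group on N4, no substituent on N7, and one cyano group and one hydrogen on each of C6 and C8.

The step drawn here, read from left to right, is a 1,3-dipolar cycloaddition of a nitrile imine to an alkene.

Left side, two molecules. `C[N-:4][N+:7]#[C:9]C(C)=O` is the nitrile imine: an open chain C9, N7, N4, with a triple bond between C9 and N7, a formal plus charge on N7 and a formal minus charge on N4. `N#C/[CH:6]=[CH:8]\C#N` is the alkene, a double bond between C6 and C8 with its two cyano groups drawn cis. Right side, one molecule: `CC(=O)[C:9]1=[N:7][N:4](C)[C@@H:8](C#N)[C@H:6]1C#N`, a neutral five-membered ring of C9, N7, N4, C8 and C6.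

New on the product side: C9-C6 forms, joining the carbon end of the chain to one alkene carbon, and N4-C8 forms, joining the nitrogen end of the chain to the other. No bond is gone outright. C6-C8 drops to a single bond, and C9-N7, triple in the nitrile imine, is a double bond in the ring. N4 carries single bonds to N7, C8 and its methyl carbon, with its formal charge gone. C6 and C8 are drawn as stereocentres, each a ring carbon with its hydrogen and cyano group.

The two levels differ in how the energy is computed, not in the structures: the geometries are those of B3LYP-D3(BJ)/def2-SVP; by reaction energy is meant the difference between the separate, relaxed molecules of the two sides; all energies are electronic energies in the gas phase. From M06-2X/def2-TZVP to ωB97M-V/def2-TZVP this step's reaction energy goes from -62.2 kcal/mol to -66.6 kcal/mol, a shift of -4.4 kcal/mol. Over 323 counted steps of this class, the same change of level shifts the reaction energy by -3.4 kcal/mol in the median, by -4.1 kcal/mol to -2.9 kcal/mol in eight of ten; this step, one of those counted, lies under that span. Given a further step of the class, the class's rule gives that step's reaction energy at ωB97M-V/def2-TZVP as the one at M06-2X/def2-TZVP less 3.4 kcal/mol, with a margin of 0.7 kcal/mol, that span's farthest reach from its median; such a margin covers the move from one level to the other and says nothing of the error left at the second. Applied to this step, the rule turns -62.2 kcal/mol into -65.6 kcal/mol (less 3.4 kcal/mol), where ωB97M-V/def2-TZVP gives -66.6 kcal/mol; the two values lie 1.0 kcal/mol apart, outside the margin.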